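`COC[C@H:1](C)[OH:6].C/[CH:9]=[N:7]/C`

Notes to self on this step. C1 carries a methyl group, a methoxymethyl group, the hydroxyl oxygen O6 with its hydrogen H6, and the hydrogen H1. So both hydrogens that move start on this one carbon-oxygen unit. In the partner, C9 carries a methyl group and one hydrogen and is double-bonded to N7, and N7 carries a methyl group of its own. The step as drawn: `COC[C@H:1](C)[OH:6].C/[CH:9]=[N:7]/C>>COC[C:1](C)=[O:6].C[CH2:9][NH:7]C`. As drawn, from left to right, this step is an uncatalysed transfer of two hydrogens from an alcohol to an imine.

Reading the two sides against each other: H1-C9 and H6-N7 form, H1-C1 and O6-H6 break. C1-O6 rises to a double bond, and C9-N7 drops to a single bond. The alcohol ends as a ketone and the imine as an amine.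

The forecaster reasoned that N7 would be basic and the hydroxyl hydrogen acidic, so the motion of H6 should be the easy part. It expected H6 to sit close to N7 in the complex of the two partners, and it reasoned that H6-N7 would therefore change before O6-H6. The forecaster judged the motion of H1 to C9 as a hydride to be the hard part. The forecaster reasoned that the barrier would come from that hydride move between two carbons. The forecaster assumed that without a metal or an acid a full proton transfer would give no real minimum. It expected one transition state and a single stage. The transition state should sit central overall.

On to the path. Barriers are counted from the complex of the two partners; unless something else is named they are given in electronic energy, in the gas phase, at B3LYP-D3(BJ)/def2-SVP. Bond orders are Wiberg bond orders in the IAO basis. The atoms to watch are H6, between O6 and N7, and H1, between C1 and C9: at 6% of the stretch of the path in which the bonds change the electronic energy at B3LYP-D3(BJ)/def2-SVP in the gas phase is 16.9 kcal/mol above the complex of the two partners, with H1-C9 at 1.81 Å (bond order 0.07), H6-N7 at 1.62 Å (0.16), H1-C1 at 1.10 Å (0.85), O6-H6 at 0.99 Å (0.72).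

Where does the transition state lie? The transition state comes at 43% of the stretch of the path in which the bonds change. The blind forecast that the transition state would be central holds: judged by how far the bond changes have come at the transition state, 49% on average (under 40% early, over 60% late), the transition state is central; the per cent of the stretch says where it lies on the way, which is another measure.

How do H6-N7 and O6-H6 run along the stretch? H6-N7 reaches half of its change at 38% of the stretch of the path in which the bonds change, and O6-H6 reaches half of its change at 38% of that stretch. On the sequence of these two bonds, the blind forecast that H6-N7 would change before O6-H6 along the path stays open: the calculation does not settle it. And H1, passing from C1 to C9? H1-C1 reaches half of its change at 49% of the stretch of the path in which the bonds change, and H1-C9 reaches half of its change at 50% of that stretch. H1-C1 and H1-C9 are about equally far along at the transition state. As for the form of the change, the blind forecast that the path would run in one stage holds: along the path the bonds change in one stage.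

The climb to the transition state comes out as a barrier of 37.5 kcal/mol in electronic energy above the complex of the two partners at ωB97M-V/def2-TZVP//B3LYP-D3(BJ)/def2-SVP in the gas phase. Beside it stands a barrier of 31.7 kcal/mol in electronic energy above the complex of the two partners at B3LYP-D3(BJ)/def2-SVP in the gas phase. The blind forecast of 35.0 kcal/mol for the barrier in electronic energy above the complex of the two partners at B3LYP-D3(BJ)/def2-SVP in the gas phase came out 3.3 kcal/mol too high.

Back to H1, between C1 and C9, and H6, next to N7: at 77% of the stretch of the path in which the bonds change the electronic energy at B3LYP-D3(BJ)/def2-SVP in the gas phase is 15.6 kcal/mol above the complex of the two partners, with H1-C9 at 1.14 Å (bond order 0.81), H6-N7 at 1.02 Å (0.82), H1-C1 at 1.76 Å (0.10), O6-H6 at 1.68 Å (0.08). The point at 77% of that stretch is not the path's end: its energy stands 16.8 kcal/mol above the minimum at the product end of the path. The step has a reaction energy in electronic energy between the minima at the two ends of the path at B3LYP-D3(BJ)/def2-SVP in the gas phase that comes to -1.2 kcal/mol.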